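In `C/[N:8]=[CH:1]/[CH:9]=[C:5](/c1ccco1)[O:3][SiH:2](C)C>>C[N:8](/[CH:1]=[CH:9]\[C:5](c1ccco1)=[O:3])[SiH:2](C)C` the silicon atom Si2 carries two methyl groups and one hydrogen and sits on O3; C5, next to O3, bears a furan ring, and N8 at the other end of the chain N8, C1, C9, C5, O3 bears a methyl group. The step drawn here, read from left to right, is a 1,5-shift of a silyl group from oxygen to nitrogen. N8-Si2 forms and O3-Si2 breaks in the same step. C5-O3 rises to a double bond, and C1-C9 rises to a double bond. N8-C1 drops to a single bond, and C9-C5 drops to a single bond.

The forecaster pictured a cyclic transition state with silicon briefly bound to both oxygen and nitrogen. It reasoned that silicon would expand its coordination and that its small substituents would leave the transition state open. It expected a barrier under that of an unassisted bond cleavage, yet it also expected the silicon-oxygen bond to loosen ahead of silicon-nitrogen bond formation. The forecaster reasoned that two effects would oppose each other in the reaction energy. It reasoned that the silicon-oxygen bond would be stronger than a silicon-nitrogen bond. It expected the product to gain a carbonyl group stabilised by donation from nitrogen. The forecaster judged the loss of the silicon-oxygen bond to outweigh that gain, and it expected an uphill step.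

The level is ωB97M-V/def2-TZVP//B3LYP-D3(BJ)/def2-SVP in the gas phase and the energies are given in electronic energy, unless something else is named; a barrier is counted from the reactant at its lowest located minimum. For the saddle point between the two structures the calculation finds a barrier of 6.1 kcal/mol in electronic energy above the reactant at its lowest located minimum at ωB97M-V/def2-TZVP//B3LYP-D3(BJ)/def2-SVP in the gas phase. The blind forecast of 24.0 kcal/mol for the barrier in electronic energy above the reactant at its lowest located minimum at ωB97M-V/def2-TZVP//B3LYP-D3(BJ)/def2-SVP in the gas phase lies 17.9 kcal/mol over the calculated value.

Vibrational terms enter next, and the series of kinds of energy begins with a barrier of 6.7 kcal/mol in electronic energy with zero-point energy above the reactant at its lowest located minimum at ωB97M-V/def2-TZVP//B3LYP-D3(BJ)/def2-SVP in the gas phase. Going from electronic energy to electronic energy with zero-point energy at B3LYP-D3(BJ)/def2-SVP in the gas phase moves the barrier, counted from the reactant at its lowest located minimum, by 0.6 kcal/mol, which counts as about the same. Enthalpy gives a barrier of 5.9 kcal/mol in enthalpy above the reactant at its lowest located minimum at ωB97M-V/def2-TZVP//B3LYP-D3(BJ)/def2-SVP in the gas phase. Going from electronic energy to enthalpy at B3LYP-D3(BJ)/def2-SVP in the gas phase moves the barrier, counted from the reactant at its lowest located minimum, by 0.2 kcal/mol, which counts as about the same. The free energy comes next, with a barrier of 8.3 kcal/mol in free energy (harmonic, 1 atm) above the reactant at its lowest located minimum at ωB97M-V/def2-TZVP//B3LYP-D3(BJ)/def2-SVP in the gas phase. Going from electronic energy to free energy (harmonic, 1 atm) at B3LYP-D3(BJ)/def2-SVP in the gas phase raises the barrier, counted from the reactant at its lowest located minimum, by 2.2 kcal/mol.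

The treatment of low modes after Grimme gives each vibration an entropy between that of a harmonic oscillator and that of a free rotor, the closer to the rotor the softer the vibration, while zero-point energy and enthalpy stay harmonic. With that treatment the calculation places a barrier of 7.8 kcal/mol in free energy (low modes after Grimme, 1 atm) above the reactant at its lowest located minimum at ωB97M-V/def2-TZVP//B3LYP-D3(BJ)/def2-SVP in the gas phase. Going from electronic energy to free energy (low modes after Grimme, 1 atm) at B3LYP-D3(BJ)/def2-SVP in the gas phase raises the barrier, counted from the reactant at its lowest located minimum, by 1.7 kcal/mol. For the other standard state the harmonic treatment stands at a barrier of 8.3 kcal/mol in free energy (harmonic, 1 M) above the reactant at its lowest located minimum at ωB97M-V/def2-TZVP//B3LYP-D3(BJ)/def2-SVP in the gas phase. The treatment of low modes there stands at a barrier of 7.8 kcal/mol in free energy (low modes after Grimme, 1 M) above the reactant at its lowest located minimum at ωB97M-V/def2-TZVP//B3LYP-D3(BJ)/def2-SVP in the gas phase.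

A second starting point is the minimum at the reactant end of the path, and the count from it gives a barrier of 6.3 kcal/mol in electronic energy above the minimum at the reactant end of the path at ωB97M-V/def2-TZVP//B3LYP-D3(BJ)/def2-SVP in the gas phase.

The step leads to a reaction energy in electronic energy between the minima at the two ends of the path at ωB97M-V/def2-TZVP//B3LYP-D3(BJ)/def2-SVP in the gas phase that comes to 1.4 kcal/mol. The path has a reaction energy in electronic energy between the minima at the two ends of the path at B3LYP-D3(BJ)/def2-SVP in the gas phase that comes to 0.3 kcal/mol. The calculation adds a reaction energy in electronic energy between the separate, relaxed molecules of the two sides at ωB97M-V/def2-TZVP//B3LYP-D3(BJ)/def2-SVP in the gas phase that comes to 1.2 kcal/mol. The blind forecast of 4.0 kcal/mol for the reaction energy in electronic energy between the separate, relaxed molecules of the two sides at ωB97M-V/def2-TZVP//B3LYP-D3(BJ)/def2-SVP in the gas phase lies 2.8 kcal/mol over the calculated value.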